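`[C-:2]#[O+:1].CO[C:5](=O)[NH:3]O`

Start with the bonds: C2-C5 and N3-C2 have to be made and N3-C5 has to be broken in this reaction, `[C-:2]#[O+:1].CO[C:5](=O)[NH:3]O>>CO[C:5](=O)[C:2](=[O:1])[NH:3]O`. A class here gathers steps in which the same bonds change; in this step a carbon-carbon bond forms, a carbon-nitrogen bond forms, a carbon-nitrogen bond breaks and a carbon-oxygen triple bond becomes a double bond; its fellow members are steps that start from two molecules, from a public data set, recomputed here. The class takes in which changing bonds share an atom and leaves out all else in a structure; in size the members go up to 10 non-hydrogen atoms.

What are you looking at on the left? One molecule is carbon monoxide: C2 and O1 joined by a triple bond, with a formal negative charge on C2 and a formal positive charge on O1. The other is a carbamate ester with a hydroxy group on its nitrogen. What sits at its reacting atoms? C5 is the carbonyl carbon, and it bears a doubly bonded oxygen, a methoxy group and N3. N3 bears C5, a hydrogen and the hydroxy group. Where does carbon monoxide attach? At its carbon: C2 takes up both new bonds, one to C5 and one to N3. And what is new on the right? Two molecules go in and one comes out, with every atom of both in it. C2 is now a carbonyl carbon, doubly bonded to O1 and free of formal charge, and it stands between C5 and N3. You now have two neighbouring carbonyl carbons, with the methoxy group on C5 and the nitrogen on C2.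

On geometries from B3LYP-D3(BJ)/def2-SVP throughout: electronic energies in the gas phase, with barriers from the separated molecules. -0.3 kcal/mol: by so much this step's barrier moves from M06-2X/def2-TZVP, 67.3 kcal/mol, to ωB97M-V/def2-TZVP, 67.0 kcal/mol. For that change the class's median is +0.5 kcal/mol over 68 steps computed alike; eight of ten lie between -0.4 kcal/mol and +1.3 kcal/mol; this step lies inside that span. In the median the class hardly moves, by +0.5 kcal/mol: what matters is the allowance; the barrier at ωB97M-V/def2-TZVP of a next step computed alike is estimated by its barrier at M06-2X/def2-TZVP with the class's median added, give or take 0.9 kcal/mol: in the class itself that held for eight of ten or more of the steps. This step's own barriers, 67.3 kcal/mol at M06-2X/def2-TZVP and 67.0 kcal/mol at ωB97M-V/def2-TZVP, differ by 0.3 kcal/mol; with the median added the sum reads 67.8 kcal/mol and misses by 0.8 kcal/mol: within the allowance; for this one step adding the median widens the miss. This step is itself among the 68 steps counted.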